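`o1[cH:8][cH:2][cH:3][cH:9]1.N#CC/[N:1]=[CH:4]/c1ccccc1`

The phenyl group stands on C4 and the cyanomethyl group on N1, the two ends of the carbon-nitrogen double bond, while C8 and C9 are the two ring carbons bonded to the oxygen of furan. The step as drawn is `o1[cH:8][cH:2][cH:3][cH:9]1.N#CC/[N:1]=[CH:4]/c1ccccc1>>N#CC[N:1]1[C@H:9]2O[C@H:8]([CH:2]=[CH:3]2)[C@H:4]1c1ccccc1`. As drawn, from left to right, this step is a hetero-Diels-Alder reaction of a diene with a heterodienophile. C8-C4 and C9-N1 form; C2-C3 rises to a double bond, while C8-C2, C3-C9 and C4-N1 each drop to a single bond. The transition state is exo, and its reacting atoms form a ring of six atoms.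

The forecaster reasoned that furan would be a reluctant diene because the ring would have to give up its stabilisation. It judged the imine a reluctant dienophile too, with no conjugating acceptor on C4 or N1. The forecaster thought that the cyanomethyl group would pull density from N1, and that the phenyl group would help delocalise charge. It expected these effects to offset that reluctance only in part. The forecaster reasoned that two new sigma bonds would replace two pi bonds. It expected the bicyclic product, the lost ring stabilisation and a carbon-nitrogen single bond weaker than a carbon-carbon one to offset part of that gain, leaving the step downhill.

A height needs a convention: unless the sentence names something else, read every energy as electronic energy at ωB97M-V/def2-TZVP on geometries from B3LYP-D3(BJ)/def2-SVP in the gas phase and every barrier as measured from the separated molecules. The calculation finds a barrier that comes to 26.9 kcal/mol in electronic energy above the separated molecules at ωB97M-V/def2-TZVP//B3LYP-D3(BJ)/def2-SVP in the gas phase. On the climb itself, the blind forecast of 27.0 kcal/mol for the barrier in electronic energy above the separated molecules at ωB97M-V/def2-TZVP//B3LYP-D3(BJ)/def2-SVP in the gas phase came out 0.1 kcal/mol too high, which counts as a hit.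

Zero-point energy is the vibrational energy that a molecule keeps even in its lowest vibrational state. Counting that term brings a barrier that comes to 28.1 kcal/mol in electronic energy with zero-point energy above the separated molecules at ωB97M-V/def2-TZVP//B3LYP-D3(BJ)/def2-SVP in the gas phase. Enthalpy comes next, with a barrier that comes to 27.4 kcal/mol in enthalpy above the separated molecules at ωB97M-V/def2-TZVP//B3LYP-D3(BJ)/def2-SVP in the gas phase. The step to free energy gives a barrier that comes to 41.4 kcal/mol in free energy (harmonic, 1 atm) above the separated molecules at ωB97M-V/def2-TZVP//B3LYP-D3(BJ)/def2-SVP in the gas phase. The treatment of the low modes then gives a barrier that comes to 41.8 kcal/mol in free energy (low modes after Grimme, 1 atm) above the separated molecules at ωB97M-V/def2-TZVP//B3LYP-D3(BJ)/def2-SVP in the gas phase. The other standard state shows a barrier that comes to 39.5 kcal/mol in free energy (harmonic, 1 M) above the separated molecules at ωB97M-V/def2-TZVP//B3LYP-D3(BJ)/def2-SVP in the gas phase. With the low-mode treatment on that state, the figure is a barrier that comes to 39.9 kcal/mol in free energy (low modes after Grimme, 1 M) above the separated molecules at ωB97M-V/def2-TZVP//B3LYP-D3(BJ)/def2-SVP in the gas phase.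

The structures can also be kept while the method is exchanged. Level after level on the same structures (the saddle point and the minima on both sides, from B3LYP-D3(BJ)/def2-SVP), the barrier in electronic energy above the separated molecules in the gas phase reads 24.5 kcal/mol at B3LYP-D3(BJ)/def2-SVP, 34.6 kcal/mol at B3LYP/6-31G(d), 23.8 kcal/mol at PBE0-D3(BJ)/def2-TZVP, 25.4 kcal/mol at ωB97X-D/def2-SVP and 26.9 kcal/mol at ωB97M-V/def2-TZVP. Pair by pair, from B3LYP-D3(BJ)/def2-SVP to B3LYP/6-31G(d)//B3LYP-D3(BJ)/def2-SVP the barrier, counted from the separated molecules, rises by 10.1 kcal/mol; both barriers are in electronic energy in the gas phase. Next, from B3LYP-D3(BJ)/def2-SVP to PBE0-D3(BJ)/def2-TZVP//B3LYP-D3(BJ)/def2-SVP the barrier, counted from the separated molecules, moves by 0.7 kcal/mol: the two values count as about the same; both barriers are in electronic energy in the gas phase. Then, from B3LYP-D3(BJ)/def2-SVP to ωB97X-D/def2-SVP//B3LYP-D3(BJ)/def2-SVP the barrier, counted from the separated molecules, moves by 0.9 kcal/mol: the two values count as about the same; both barriers are in electronic energy in the gas phase.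

Solvent comes last. For the first model, at B3LYP-D3(BJ)/def2-SVP, in electronic energy, a conductor-like polarizable continuum model of acetonitrile in place of the gas phase moves the barrier, counted from the separated molecules, by 0.5 kcal/mol: the two values count as about the same. For the second, at B3LYP-D3(BJ)/def2-SVP, in electronic energy, the SMD (solvation model based on density) continuum model of acetonitrile in place of the gas phase moves the barrier, counted from the separated molecules, by 0.1 kcal/mol: the two values count as about the same. Turning to the other solvent, at B3LYP-D3(BJ)/def2-SVP, in electronic energy, a conductor-like polarizable continuum model of toluene in place of the gas phase moves the barrier, counted from the separated molecules, by 0.3 kcal/mol: the two values count as about the same. Its second model completes the series: at B3LYP-D3(BJ)/def2-SVP, in electronic energy, the SMD (solvation model based on density) continuum model of toluene in place of the gas phase moves the barrier, counted from the separated molecules, by 0.5 kcal/mol: the two values count as about the same.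

The step leads on to the product. The path has a 10.7 kcal/mol reaction energy in electronic energy between the minima at the two ends of the path at B3LYP-D3(BJ)/def2-SVP in the gas phase. The same path shows a 5.6 kcal/mol reaction energy in electronic energy between the minima at the two ends of the path at ωB97M-V/def2-TZVP//B3LYP-D3(BJ)/def2-SVP in the gas phase. The step also has a -0.3 kcal/mol reaction energy in electronic energy between the separate, relaxed molecules of the two sides at ωB97M-V/def2-TZVP//B3LYP-D3(BJ)/def2-SVP in the gas phase. The blind forecast of -8.0 kcal/mol for the reaction energy in electronic energy between the separate, relaxed molecules of the two sides at ωB97M-V/def2-TZVP//B3LYP-D3(BJ)/def2-SVP in the gas phase came out 7.7 kcal/mol too low.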